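`COC(=O)C[N+:3](=[CH2:9])[O-:8].FC(F)(F)C[C:1]#[CH:2]>>COC(=O)C[N:3]1[CH2:9][C:1](CC(F)(F)F)=[CH:2][O:8]1`

`CC[N+:3](=[CH2:9])[O-:8].FC(F)(F)C[C:1]#[CH:2]>>CC[N:3]1[CH2:9][C:1](CC(F)(F)F)=[CH:2][O:8]1`

The two reactions drawn here belong to one class: read from left to right, each is a 1,3-dipolar cycloaddition of a nitrone to an alkyne.

One change separates the two drawings: the group on N3. The (methoxycarbonyl)methyl member carries a methylene bearing a methyl ester there, and the ethyl member carries a plain ethyl group. Everything else is drawn alike, which lets these notes cover both reactions at once.

In each nitrone, N3 has a formal positive charge. It is doubly bonded to the methylene carbon C9 and singly bonded to O8, which has a formal negative charge. The partner in both reactions is one terminal alkyne: C1 bears a trifluoroethyl group, C2 bears a hydrogen, and a triple bond joins them.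

Two bonds form: C9-C1 and O8-C2. No bond is drawn as breaking. C9-N3 drops to a single bond, and C1-C2 ends up as a double bond.

The changed group hangs on N3, an atom that gains no new bond but gives up its second bond to C9. C9 and O8, the nitrone atoms that gain new bonds, are both direct neighbours of N3.

Each product is a neutral five-membered ring running N3, C9, C1, C2, O8 and back to N3, with the trifluoroethyl group on C1. In the product of the (methoxycarbonyl)methyl member, N3 carries the ester-bearing group; in that of the ethyl member, it carries the ethyl group.

Both levels use one set of geometries, optimised at B3LYP-D3(BJ)/def2-SVP; two barriers that lie 1.0 kcal/mol or less apart count as too close to call; the numbers compared are electronic energies in the gas phase; both members' barriers are counted from the separated molecules.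

At B3LYP/def2-SVP the calculation gives 12.1 kcal/mol for the (methoxycarbonyl)methyl member and 14.2 kcal/mol for the ethyl member; the gap is 2.1 kcal/mol, and the lower barrier is the (methoxycarbonyl)methyl member's.

At B3LYP-D3(BJ)/def2-SVP one finds a barrier of 2.8 kcal/mol for the (methoxycarbonyl)methyl member and of 6.7 kcal/mol for the ethyl member; the gap is 3.9 kcal/mol, and the lower barrier is the (methoxycarbonyl)methyl member's.

With the change of level the (methoxycarbonyl)methyl member's barrier moves by -9.3 kcal/mol and the ethyl member's by -7.5 kcal/mol; the gap, the ethyl member's barrier less the (methoxycarbonyl)methyl member's, goes from +2.1 kcal/mol to +3.9 kcal/mol: a move of 1.8 kcal/mol.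

Over 438 counted pairs, made of 420 reactions of this class, the same change of level moves a barrier by 7.5 kcal/mol in the median and a pair's gap by 0.6 kcal/mol, sizes without sign; eight of ten gaps move by 1.2 kcal/mol or less; taken over the 279 pairs whose gap is called at B3LYP/def2-SVP: the same order at B3LYP-D3(BJ)/def2-SVP in 239, the other order in 2, too close to call in 38; the class's count takes in this pair too.

When a further pair of the class is taken up, take the gap at B3LYP/def2-SVP as the estimate of the gap at B3LYP-D3(BJ)/def2-SVP, usually to within 1.2 kcal/mol; the barriers themselves move at least twice as far: 7.5 kcal/mol in the median against 0.6 kcal/mol; the 1.2 kcal/mol comes from the spread of the gaps' moves and says nothing of the error of either level.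

Here the gap moves by 1.8 kcal/mol, which is beyond the allowance of 1.2 kcal/mol; the pair's order holds: the (methoxycarbonyl)methyl member has the lower barrier at B3LYP/def2-SVP and at B3LYP-D3(BJ)/def2-SVP.

How often such an estimate holds was counted on some computed cases of the class; for further cases it may hold less often.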